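The partner `[CH2:2]=[N+:9](C)[N-:6]C(=O)OC` carries three groups around its reacting atoms: the methylene carbon C2 stands on the cationic nitrogen N9, N9 also bears a methyl group, and the anionic nitrogen N6 bears a methoxycarbonyl group. It meets one of two terminal alkynes, `[CH:7]#[C:3]c1ccc(F)cc1` or `[CH:7]#[C:3]COC`. In each alkyne the end carbon C7 bears hydrogen, and the inner carbon C3 bears the group that varies. In one member that group is 4-fluorophenyl, joined to C3 through a ring carbon, with the fluorine at the para position of that ring. In the other it is methoxymethyl, joined to C3 through a methylene carbon that bears the methoxy oxygen. The reactions as drawn are `COC(=O)[N-:6][N+:9](C)=[CH2:2].Fc1ccc([C:3]#[CH:7])cc1>>COC(=O)[N:6]1[N:9](C)[CH2:2][CH:7]=[C:3]1c1ccc(F)cc1` and `COC(=O)[N-:6][N+:9](C)=[CH2:2].COC[C:3]#[CH:7]>>COC[C:3]1=[CH:7][CH2:2][N:9](C)[N:6]1C(=O)OC`. In both, C2-C7 forms and N6-C3 forms. Each product is a five-membered ring with two adjacent nitrogens. The varied group therefore sits directly on an atom that gains a bond, and in the product it stands on the ring carbon next to the nitrogen with the methoxycarbonyl group. What does this one change do to the barrier? Which of the new bonds responds at the transition state, and how evenly do the two bonds develop?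

Energies come first: unless something else is named, barriers are counted from the separated molecules and given in electronic energy, in the gas phase, at ωB97M-V/def2-TZVP//B3LYP-D3(BJ)/def2-SVP. Across the pair, the calculation finds that going from the methoxymethyl member to the 4-fluorophenyl member raises the barrier in electronic energy above the separated molecules at ωB97M-V/def2-TZVP//B3LYP-D3(BJ)/def2-SVP in the gas phase by 1.9 kcal/mol, from 4.7 kcal/mol to 6.6 kcal/mol.

The varied group stands on C3. The bond to ask about next is N6-C3. How long is it at each transition state? In the optimised structures, N6-C3 at the transition state of the 4-fluorophenyl member, 2.53 Å, is longer than that bond at the transition state of the methoxymethyl member, 2.38 Å. The other new bond joins C7, the neighbour of C3, to the methylene carbon C2. For this bond, C2-C7 at the transition state of the 4-fluorophenyl member, 2.16 Å, is shorter than that bond at the transition state of the methoxymethyl member, 2.21 Å.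

How far have the bonds come? For this question, bond orders are Wiberg bond orders in the IAO basis, at B3LYP-D3(BJ)/def2-SVP. Across the two members, the mean share of their change in bond order that the two forming bonds have made at the transition state of the methoxymethyl member, 25%, and that at the transition state of the 4-fluorophenyl member, 24%, are about the same. Within the 4-fluorophenyl member, at the transition state of the 4-fluorophenyl member, C2-C7 is further along than N6-C3. How evenly do the two bonds change? Here the synchronicity at the transition state of the 4-fluorophenyl member, 0.62, is smaller than that at the transition state of the methoxymethyl member, 0.78. As for the place of the saddle point on the path, the transition state is early in both members.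

Where does the step end? In the calculation, the reaction energy in electronic energy between the separate, relaxed molecules of the two sides at ωB97M-V/def2-TZVP//B3LYP-D3(BJ)/def2-SVP in the gas phase for the 4-fluorophenyl member, -65.4 kcal/mol, is higher than that for the methoxymethyl member, -68.4 kcal/mol. The computed barriers can also be read at a second level: the barrier in electronic energy above the separated molecules at B3LYP-D3(BJ)/def2-SVP in the gas phase for the methoxymethyl member, -0.5 kcal/mol, and that for the 4-fluorophenyl member, 0.0 kcal/mol, are about the same.

Does the barrier go along with the N6-C3 distance at the transition state?

In this pair the lower barrier in electronic energy above the separated molecules at ωB97M-V/def2-TZVP//B3LYP-D3(BJ)/def2-SVP in the gas phase goes with the shorter N6-C3 distance at the transition state.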